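Exam question: trace the step `C[C:8](=[CH2:7])[O:2][CH2:9][C:4]#[C:3]c1ccccc1>>C[C:8]([CH2:7][C:3](c1ccccc1)=[C:4]=[CH2:9])=[O:2]` along its computed path, and state its barrier and where its transition state lies.

Answer. The reactant end comes first. O2 is bonded to two carbons, C8 and C9. C8 carries a methyl group and a double bond to the methylene carbon C7. C9 is a methylene carbon joined to C4, and C4 has a triple bond to C3, which bears the phenyl ring. C7 and C3 share no bond in this structure.

As drawn, from left to right, this step is a propargyl Claisen-type [3,3]-sigmatropic rearrangement to an allene.

Reading across the arrow of the drawing, C7-C3 forms and O2-C9 breaks. O2 keeps only C8 as a neighbour, and C8-O2 rises to a double bond. C7-C8 drops to a single bond, and C7 stands as a methylene carbon between C8 and C3. C9-C4 rises to a double bond. C4-C3, triple in the reactant, is drawn double in the product, so C3, C4 and C9 make up the allene, with C9 as its methylene end. The phenyl ring stays on C3 and the methyl group stays on C8. At the transition state the reacting atoms form a ring of six atoms: C7, C8, O2, C9, C4 and C3.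

Two conventions hold from here on. Unless something else is named, barriers are counted from the minimum at the reactant end of the path and given in electronic energy, in the gas phase, at B3LYP-D3(BJ)/def2-SVP. Bond orders are Wiberg bond orders in the IAO basis.

The two bonds to watch along the computed path are C7-C3 and O2-C9: 1% into the stretch of the path in which the bonds change, the electronic energy at B3LYP-D3(BJ)/def2-SVP in the gas phase stands at 12.9 kcal/mol above the minimum at the reactant end of the path; C7-C3 is 2.63 Å long (bond order 0.04), O2-C9 is 1.47 Å long (0.89).

Where on the path does the transition state lie? The transition state comes at 39% of the stretch of the path in which the bonds change.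

How far have C7-C3 and O2-C9 changed in bond order at that point? The two forming and breaking bonds have made 41% of their change in bond order at the transition state, on average: by that measure (under 40% early, over 60% late) it is central; where it lies on the way, in per cent of the stretch, is another measure.

How high is the barrier? The computed step has a barrier that comes to 25.6 kcal/mol above the minimum at the reactant end of the path, in electronic energy at B3LYP-D3(BJ)/def2-SVP in the gas phase. Beside it stands a barrier that comes to 30.2 kcal/mol above the minimum at the reactant end of the path, in electronic energy at ωB97M-V/def2-TZVP//B3LYP-D3(BJ)/def2-SVP in the gas phase.

The path runs in one stage.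

Now look again at C7-C3 and O2-C9: 96% into the stretch of the path in which the bonds change, the electronic energy at B3LYP-D3(BJ)/def2-SVP in the gas phase stands at 4.4 kcal/mol below the minimum at the reactant end of the path; C7-C3 is 1.59 Å long (bond order 0.91), O2-C9 is 2.39 Å long (0.04).

At 96% of that stretch the path is not yet at its end: the energy there lies 20.4 kcal/mol above the minimum at the product end of the path. The calculation gives a reaction energy that comes to -24.8 kcal/mol between the minima at the two ends of the path, in electronic energy at B3LYP-D3(BJ)/def2-SVP in the gas phase.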